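How close can someone get to the barrier and the transition state of this step from the drawn structures alone?

Start with what the forecaster could see, and what it could not. It had the structures, the bonds that change, the level, the medium and the question. It had no number of the calculation: no energy, no length, no charge. You can look at the same drawing. The reaction as drawn is `[BH3-:6][NH3+:4].CCOC(C)(C)[CH:1]=[O:9]>>[BH2:6][NH2:4].CCOC(C)(C)[CH2:1][OH:9]`. The step drawn here, read from left to right, is a transfer of two hydrogens from an amine borane to a carbonyl group. Partner A is `[BH3-:6][NH3+:4]`, which bears N4, H4, B6 and H6, and partner B is `CCOC(C)(C)[CH:1]=[O:9]`, which bears C1 and O9.

Read the drawing slowly. Partner A has three hydrogens on boron and three on nitrogen, with a formal minus charge on boron and a formal plus charge on nitrogen. In partner B, C1 is the carbonyl carbon, double-bonded to O9, and it is joined to a carbon that bears two methyl groups and an ethoxy group. Two bonds form, H4-O9 and H6-C1, and two break, H4-N4 and B6-H6. C1-O9 drops to a single bond. H6 leaves B6 for C1, and H4 leaves N4 for O9.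

Now follow the forecaster. The forecaster pictured H6 moving as a hydride to C1 and H4 moving as a proton to O9. It reasoned that the hydridic hydrogen and the protic hydrogen would suit the electrophilic carbon and the basic oxygen. It thought the hydride part should lead. The forecaster argued that breaking the boron-hydrogen bond and building negative charge on O9 would be the hard part. H6 was expected to have moved a good part of the way from boron to C1 at the saddle point. The nitrogen-hydrogen bond should have only begun to lengthen, and the forecaster reasoned that the proton would still sit on nitrogen. The forecaster concluded that the saddle point should be early because the carbonyl carbon would be only partly pyramidalized and the nitrogen-hydrogen bond nearly intact. For the height of the barrier, the forecaster reasoned that the ethoxy group would make C1 somewhat more electrophilic. The two methyl groups were expected to hinder the approach of the boron end. The forecaster judged that these effects would roughly cancel, and that the barrier would lie close to that of a simple aliphatic aldehyde.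

Now to the calculation, one question at a time. The saddle point is a true one, with a single imaginary frequency of 668i cm-1. How high is the climb to it? The level is ωB97M-V/def2-TZVP//B3LYP-D3(BJ)/def2-SVP in the gas phase and the energies are given in electronic energy, unless something else is named; a barrier is counted from the complex of the two partners. For this step, the barrier in electronic energy above the complex of the two partners in the gas phase, always with the saddle point and the minima on both sides as optimised at B3LYP-D3(BJ)/def2-SVP, comes to 8.2 kcal/mol at B3LYP-D3(BJ)/def2-SVP, 6.3 kcal/mol at PBE0-D3(BJ)/def2-TZVP, 9.5 kcal/mol at ωB97X-D/def2-SVP, 11.0 kcal/mol at ωB97X-D/def2-TZVP and 11.7 kcal/mol at ωB97M-V/def2-TZVP. As to the height, the blind forecast of 23.0 kcal/mol for the barrier in electronic energy above the complex of the two partners at ωB97M-V/def2-TZVP//B3LYP-D3(BJ)/def2-SVP in the gas phase came out 11.3 kcal/mol too high. Over the full path the calculation has a -18.9 kcal/mol reaction energy in electronic energy between the minima at the two ends of the path at ωB97M-V/def2-TZVP//B3LYP-D3(BJ)/def2-SVP in the gas phase.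

What does the climb consist of? Reshaping the partners comes at a price, and the electronic distortion energy of partner A at B3LYP-D3(BJ)/def2-SVP in the gas phase, 16.1 kcal/mol, is larger than that of partner B, 13.1 kcal/mol. The two distorted partners then meet with an electronic interaction energy of -32.0 kcal/mol between the two distorted partners at the transition state at B3LYP-D3(BJ)/def2-SVP in the gas phase. Compare the frontier orbitals as well: the gap from the HOMO of partner A to the LUMO of partner B at B3LYP-D3(BJ)/def2-SVP, 6.5 eV, is smaller than the gap from the HOMO of partner B to the LUMO of partner A at B3LYP-D3(BJ)/def2-SVP, 7.1 eV.

Next, the geometry, beginning on the nitrogen side. The path starts with H4-N4 measuring 1.04 Å at the reactant end of the path and reaches H4-N4 measuring 1.13 Å at the transition state. The forecast of 1.08 Å for H4-N4 came out 0.05 Å too short, which counts as a hit. For the new bond on carbon, the path offers H6-C1 measuring 1.11 Å at the product end of the path and H6-C1 measuring 1.42 Å at the transition state. The forecast of 1.50 Å for H6-C1 came out 0.08 Å too long, which counts as a hit. The bond that H6 leaves shows B6-H6 measuring 1.23 Å at the reactant end of the path and B6-H6 measuring 1.35 Å at the transition state. The new bond on oxygen shows H4-O9 measuring 0.97 Å at the product end of the path and H4-O9 measuring 1.40 Å at the transition state.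

Lengths alone give no common scale for four different bonds, so turn to bond orders and charges. The charges are IAO charges and the bond orders are of Wiberg's kind, in the IAO basis, at B3LYP-D3(BJ)/def2-SVP. Between the partners, partner A has given up 0.25 e of charge at the transition state, and partner B has taken up 0.25 e of charge at the transition state. On the hydrogen that goes to carbon, H6-C1 has made 41% of its change in bond order at the transition state, and B6-H6 has made 44% of its change in bond order. On the hydrogen that goes to oxygen, H4-O9 has made 25% of its change in bond order, and H4-N4 has made 25% of its change in bond order. Across the whole set, on average the four forming and breaking bonds stand at 34% of their change in bond order. That leaves the position of the saddle point on the path: the blind forecast that the transition state would be early holds: the saddle point is early.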